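Which bonds change in `CC[C@@H:7](C)[C:5](=O)[CH:4]=[N+:9]=[N-:2]>>CC[C@@H:7](C)[CH:4]=[C:5]=O.[N:9]#[N:2]`, and how high is the barrier of this step?

The reactant is a diazo ketone: the carbonyl carbon C5 stands between C7 and C4. C7 is the stereocentre of a sec-butyl group and bears a hydrogen, a methyl group and an ethyl group. C4 bears one hydrogen and the diazo group, with the formal positive charge on N9 and the formal negative charge on the terminal N2.

As drawn, from left to right, this step is a Wolff rearrangement.

C7-C5 breaks and C7-C4 forms, which shifts the sec-butyl group from C5 to C4. C4-N9 breaks, and dinitrogen leaves, with N9-N2 now a triple bond. C5-C4 rises to a double bond, and the new product is a ketene, with C4 bearing C7 and one hydrogen.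

Electronic energies in the gas phase, barriers from the reactant at its lowest located minimum; both levels on geometries from B3LYP-D3(BJ)/def2-SVP. This step's barrier reads 37.5 kcal/mol at M06-2X/def2-TZVP and 33.8 kcal/mol at ωB97M-V/def2-TZVP, a move by -3.7 kcal/mol. In its class, 107 steps computed alike, the same change comes to -4.0 kcal/mol in the median and to between -4.3 kcal/mol and -3.7 kcal/mol in eight of ten: this step lies at the upper edge of that span. For a next step computed alike expect the barrier at ωB97M-V/def2-TZVP within 0.3 kcal/mol of its barrier at M06-2X/def2-TZVP plus the class's median: it held in eight of ten or more of these steps. Left as it stands, this step's 37.5 kcal/mol at M06-2X/def2-TZVP lies 3.7 kcal/mol from its barrier at ωB97M-V/def2-TZVP; the class's median added gives a sum of 33.5 kcal/mol, 0.3 kcal/mol away: within the allowance. This step is one of the 107 steps counted.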